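Two bonds have to be made in `N#CC[N:1]=[N+:8]=[N-:9].COc1ccc(C[C:4]#[CH:5])cc1>>COc1ccc(C[c:4]2[n:9][n:8][n:1](CC#N)[cH:5]2)cc1`: N1-C5 and N9-C4. N1 is the azide nitrogen that carries the cyanomethyl group, and N9 is the outer end of the azide chain. C5 is the alkyne carbon with the hydrogen on it, and C4 carries the methylene linked to the methoxy-bearing benzene ring. Nothing has to be broken outright: C5-C4 is drawn as a triple bond in the alkyne and as a ring bond in the product, and N8-N9 belongs to the azide chain on one side and to the ring on the other. The product holds a five-membered ring of three nitrogens and two carbons. The step drawn here, read from left to right, is a 1,3-dipolar cycloaddition of an azide to an alkyne.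

Before I plan around a step like this, I want to know what stands behind its barrier. The saddle point and the minima on both sides of it were optimised at B3LYP-D3(BJ)/def2-SVP, and every other level here is a single point on those geometries. How high is the barrier at each level? What does the reaction energy come to? How far does each barrier lie from the one at the geometry's own level?

For what comes next, the level is B3LYP-D3(BJ)/def2-SVP in the gas phase and the energies are given in electronic energy, unless something else is named; a barrier is counted from the separated molecules. The calculation gives the saddle point a 13.2 kcal/mol barrier at B3LYP-D3(BJ)/def2-SVP in the gas phase, in electronic energy, above the separated molecules. With the same basis set and the dispersion term left off, the energies on those geometries return an 18.2 kcal/mol barrier at B3LYP/def2-SVP//B3LYP-D3(BJ)/def2-SVP in the gas phase, in electronic energy, above the separated molecules. With the dispersion term back on and the basis set changed, the saddle point carries a 16.5 kcal/mol barrier at B3LYP-D3(BJ)/def2-TZVP//B3LYP-D3(BJ)/def2-SVP in the gas phase, in electronic energy, above the separated molecules. A second functional on that same basis set yields a 16.2 kcal/mol barrier at PBE0-D3(BJ)/def2-TZVP//B3LYP-D3(BJ)/def2-SVP in the gas phase, in electronic energy, above the separated molecules. A third functional on that basis set yields a 19.0 kcal/mol barrier at ωB97M-V/def2-TZVP//B3LYP-D3(BJ)/def2-SVP in the gas phase, in electronic energy, above the separated molecules. A fourth functional with another basis set comes out at a 17.7 kcal/mol barrier at M06-2X/6-31G(d)//B3LYP-D3(BJ)/def2-SVP in the gas phase, in electronic energy, above the separated molecules.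

Now the reaction energies, in the same order of levels. The geometry's own level returns a reaction energy of -75.7 kcal/mol at B3LYP-D3(BJ)/def2-SVP in the gas phase, in electronic energy, between the separate, relaxed molecules of the two sides. With the dispersion term left off, the same geometries come with a reaction energy of -69.7 kcal/mol at B3LYP/def2-SVP//B3LYP-D3(BJ)/def2-SVP in the gas phase, in electronic energy, between the separate, relaxed molecules of the two sides. The changed basis set comes with a reaction energy of -67.9 kcal/mol at B3LYP-D3(BJ)/def2-TZVP//B3LYP-D3(BJ)/def2-SVP in the gas phase, in electronic energy, between the separate, relaxed molecules of the two sides. The second functional comes with a reaction energy of -78.7 kcal/mol at PBE0-D3(BJ)/def2-TZVP//B3LYP-D3(BJ)/def2-SVP in the gas phase, in electronic energy, between the separate, relaxed molecules of the two sides. The third comes with a reaction energy of -75.3 kcal/mol at ωB97M-V/def2-TZVP//B3LYP-D3(BJ)/def2-SVP in the gas phase, in electronic energy, between the separate, relaxed molecules of the two sides. The fourth comes with a reaction energy of -80.1 kcal/mol at M06-2X/6-31G(d)//B3LYP-D3(BJ)/def2-SVP in the gas phase, in electronic energy, between the separate, relaxed molecules of the two sides.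

That leaves each barrier set against the geometry's own level, in the same order. On the dispersion term, at B3LYP-D3(BJ)/def2-SVP, in electronic energy, the D3(BJ) dispersion term lowers the barrier, counted from the separated molecules, by 5.0 kcal/mol. On the change of basis set, with B3LYP-D3(BJ)/def2-SVP as the reference, B3LYP-D3(BJ)/def2-TZVP//B3LYP-D3(BJ)/def2-SVP gives a barrier, counted from the separated molecules, that is 3.3 kcal/mol higher, in electronic energy in the gas phase. For the second functional, with B3LYP-D3(BJ)/def2-SVP as the reference, PBE0-D3(BJ)/def2-TZVP//B3LYP-D3(BJ)/def2-SVP gives a barrier, counted from the separated molecules, that is 3.0 kcal/mol higher, in electronic energy in the gas phase. For the third, with B3LYP-D3(BJ)/def2-SVP as the reference, ωB97M-V/def2-TZVP//B3LYP-D3(BJ)/def2-SVP gives a barrier, counted from the separated molecules, that is 5.8 kcal/mol higher, in electronic energy in the gas phase. And for the fourth, with B3LYP-D3(BJ)/def2-SVP as the reference, M06-2X/6-31G(d)//B3LYP-D3(BJ)/def2-SVP gives a barrier, counted from the separated molecules, that is 4.5 kcal/mol higher, in electronic energy in the gas phase.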